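`COC(=O)[C:9](S(C)(=O)=O)=[N+:4]=[N-:3].C[C:1]#[CH:8]`

C9, the diazo carbon of the left-hand partner, carries two groups, a methyl ester group and a methylsulfonyl group, and is bound to N4, the central nitrogen of the diazo unit. N4 bears a formal positive charge and is joined to the terminal nitrogen N3, which bears a formal negative charge. The alkyne has two different ends: C1 carries a methyl group, and C8 carries a hydrogen atom. The reaction as drawn is `COC(=O)[C:9](S(C)(=O)=O)=[N+:4]=[N-:3].C[C:1]#[CH:8]>>COC(=O)[C@@:9]1(S(C)(=O)=O)[N:4]=[N:3][CH:8]=[C:1]1C`. As drawn, from left to right, this step is a 1,3-dipolar cycloaddition of a diazo compound to an alkyne. Two bonds form, C9-C1 and N3-C8. The pairing as drawn joins the carbon with the two groups to the methyl-bearing alkyne carbon, and the terminal nitrogen to the hydrogen-bearing alkyne carbon. A ring of five atoms closes through C9, N4, N3, C8 and C1. C9-N4 drops to a single bond, and the drawn product has no formal charges. C1-C8 is drawn triple in the alkyne and double in the ring, where C8 keeps its hydrogen atom and C1 its methyl group. C9 ends up with four single bonds, to the ester carbon, the sulfur, N4 and C1.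

Two conventions apply to the path. Energies are given in electronic energy at B3LYP-D3(BJ)/def2-SVP in the gas phase and a barrier is counted from the complex of the two partners, unless something else is named. By bond order is meant the Wiberg bond order in the IAO basis, by charge the IAO charge.

The atoms to look at on the path are C9 and C1 in one pair, N3 and C8 in the other. Once 24% of the stretch of the path in which the bonds change lies behind, the electronic energy at B3LYP-D3(BJ)/def2-SVP in the gas phase has come to 23.0 kcal/mol above the complex of the two partners; C9-C1 measures 2.44 Å (bond order 0.18), N3-C8 measures 2.20 Å (0.24). Where does the transition state lie? The transition state is reached at 34% of the stretch of the path in which the bonds change. How high does it stand? The step has a barrier of 24.1 kcal/mol above the complex of the two partners, in electronic energy at B3LYP-D3(BJ)/def2-SVP in the gas phase. The second figure for the same saddle point is a barrier of 28.2 kcal/mol above the complex of the two partners, in electronic energy at ωB97M-V/def2-TZVP//B3LYP-D3(BJ)/def2-SVP in the gas phase. How far have the bond changes come at this saddle point? Judged by how far the bond changes have come at the transition state, 29% on average (under 40% early, over 60% late), the transition state is early; the per cent of the stretch says where it lies on the way, which is another measure. The reacting atoms there form a ring of five atoms, and the carbonyl group on C9 is s-trans. The path runs in one stage.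

On the far side of the saddle point, the same two pairs of atoms, C9 with C1 and N3 with C8, remain the ones to look at. Once 96% of the stretch of the path in which the bonds change lies behind, the electronic energy at B3LYP-D3(BJ)/def2-SVP in the gas phase has come to 28.6 kcal/mol below the complex of the two partners; C9-C1 measures 1.63 Å (bond order 0.93), N3-C8 measures 1.48 Å (1.06). At 96% of that stretch the path is not yet at its end: the energy there lies 13.9 kcal/mol above the minimum at the product end of the path. The whole path has a reaction energy of -42.5 kcal/mol between the minima at the two ends of the path, in electronic energy at B3LYP-D3(BJ)/def2-SVP in the gas phase.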